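`CC[N+:1](=[CH2:5])[O-:4].C/[CH:8]=[CH:3]/C>>CC[N:1]1[CH2:5][C@@H:8](C)[C@H:3](C)[O:4]1`

`CC[N+:1](=[CH2:5])[O-:4].C/[CH:3]=[CH:8]/[N+](=O)[O-]>>CC[N:1]1[CH2:5][C@H:8]([N+](=O)[O-])[C@@H:3](C)[O:4]1`

Read from left to right, both reactions drawn here are of one class: each is a 1,3-dipolar cycloaddition of a nitrone to an alkene.

The two drawn reactions differ at one position: C8 carries a methyl group in the methyl member and a nitro group, attached through its nitrogen, in the nitro member. The nitrone is common to both reactions. In it, N1 bears an ethyl group and a formal positive charge, and it is double-bonded to the methylene carbon C5 and single-bonded to O4, which bears a formal negative charge. The other partner in each case is an alkene with its double bond between C8 and C3, its two substituents drawn trans, and a methyl group on C3. Two bonds form in both members, C5-C8 and O4-C3, and none breaks as drawn. C5-N1 drops to a single bond, and C8-C3 drops to a single bond. C8 is itself an alkene carbon that gains a bond, so the changed group sits directly on a reacting atom. Each product is an isoxazolidine, a saturated ring of five atoms running N1, C5, C8, C3, O4, with the ethyl group on N1, a methyl group on C3, and the methyl or nitro group on C8.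

A barrier means, for both members, the height above the separated molecules; the energies at both levels rest on the geometries optimised at B3LYP-D3(BJ)/def2-SVP; the numbers compared are electronic energies in the gas phase; which barrier is the lower is said only for gaps over 1.0 kcal/mol.

At M06-2X/def2-TZVP the calculation gives 14.7 kcal/mol for the methyl member and 4.4 kcal/mol for the nitro member; the gap is 10.3 kcal/mol, and the lower barrier is the nitro member's.

At ωB97M-V/def2-TZVP, the methyl member has a barrier of 13.8 kcal/mol and the nitro member one of 4.1 kcal/mol: the nitro member has the lower barrier, by 9.7 kcal/mol.

From M06-2X/def2-TZVP to ωB97M-V/def2-TZVP the methyl member's barrier moves by -0.9 kcal/mol and the nitro member's by -0.3 kcal/mol; the nitro member's barrier less the methyl member's makes a gap of -10.3 kcal/mol before the change and of -9.7 kcal/mol after, a move of 0.6 kcal/mol.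

With 268 pairs of 330 reactions of this class counted, the sizes of the moves have these medians: 0.7 kcal/mol for a barrier, 0.2 kcal/mol for a gap; for eight of ten gaps the move is 0.5 kcal/mol or less; among the 170 pairs with a called gap at M06-2X/def2-TZVP the order is the same at ωB97M-V/def2-TZVP for 159, the other way round for none and too close to call for 11; the count takes in this pair too.

For a further pair of this class, what the gap is at M06-2X/def2-TZVP serves as the estimate at ωB97M-V/def2-TZVP, and eight of ten stay within 0.5 kcal/mol of that; a single barrier is another matter: its median move, 0.7 kcal/mol, is at least twice the gap's, 0.2 kcal/mol; these numbers are on the change of level alone, not on how true either level is.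

Worked on this pair: a move of 0.6 kcal/mol, beyond the allowance of 0.5 kcal/mol; and the order stands: the lower barrier is the nitro member's at M06-2X/def2-TZVP and at ωB97M-V/def2-TZVP.

How often such an estimate holds was counted on some computed cases of the class; for further cases it may hold less often.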